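`Fc1cc(F)cc([C@:2]23O[C@H:3]([CH:1]=[CH:8]2)[C:5](C(F)(F)F)=[C:9]3C(F)(F)F)c1`

C2 carries a difluorophenyl ring and the bridging oxygen, and it is bonded to the alkene carbon C8 and to C9. C3 carries one hydrogen and the same bridging oxygen, and it is bonded to the alkene carbon C1 and to C5. C5 and C9 each hold a trifluoromethyl group and share a double bond. C1 and C8 each hold a hydrogen and share the other double bond of the bicycle.

The step as drawn is `Fc1cc(F)cc([C@:2]23O[C@H:3]([CH:1]=[CH:8]2)[C:5](C(F)(F)F)=[C:9]3C(F)(F)F)c1>>Fc1cc(F)cc(-[c:2]2o[cH:3][c:5](C(F)(F)F)[c:9]2C(F)(F)F)c1.[CH:8]#[CH:1]`.

As drawn, from left to right, this step is a retro-Diels-Alder loss of an alkyne from a 7-oxanorbornadiene to a furan.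

The bonds that break are C2-C8 and C3-C1, and the oxygen stays on both C2 and C3. C1 and C8 leave in the alkyne. The furan ring of the product has five members.

What would one look for in these structures? The forecaster reasoned that the aryl ring on C2 should weaken C2-C8 and should let it stretch before C3-C1. The forecaster pictured one concerted event with an asynchronous transition state and no intermediate. The forecaster reasoned that the large driving force of the step should bring the transition state early. The forecaster judged that release of the bicyclic framework and the forming furan should hold the barrier down.

Now to the calculation. What follows is electronic energy at B3LYP-D3(BJ)/def2-SVP in the gas phase wherever nothing else is named, with each barrier counted from the minimum at the reactant end of the path. Bond orders are Wiberg bond orders in the IAO basis and charges are IAO charges.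

How long are C2-C8 and C3-C1 near the reactant end? 2% into the stretch of the path in which the bonds change, the electronic energy at B3LYP-D3(BJ)/def2-SVP in the gas phase stands at 5.7 kcal/mol above the minimum at the reactant end of the path; C2-C8 is 1.68 Å long (bond order 0.88), C3-C1 is 1.59 Å long (0.93).

Does the path run through one stretch of change or through several? The blind forecast that the path would run in one stage holds: along the path the bonds change in one stage.

Where does the transition state lie? The transition state lies at 52% of the stretch of the path in which the bonds change. On the position of that saddle point, the blind forecast that the transition state would be early does not hold: the two breaking bonds have made 59% of their change in bond order at the transition state, on average: by that measure (under 40% early, over 60% late) it is central; where it lies on the way, in per cent of the stretch, is another measure.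

Do C2-C8 and C3-C1 change together or one after the other? C2-C8 is half changed at 43% of the stretch of the path in which the bonds change; C3-C1 is half changed at 48% of that stretch. The blind forecast that C2-C8 would change before C3-C1 along the path stays open: the calculation does not settle it.

How high is the climb? In the calculation it stands at a 40.0 kcal/mol barrier in electronic energy above the minimum at the reactant end of the path at ωB97M-V/def2-TZVP//B3LYP-D3(BJ)/def2-SVP in the gas phase. The path's own figure is a 34.1 kcal/mol barrier in electronic energy above the minimum at the reactant end of the path at B3LYP-D3(BJ)/def2-SVP in the gas phase. The blind forecast of 30.0 kcal/mol for the barrier in electronic energy above the minimum at the reactant end of the path at B3LYP-D3(BJ)/def2-SVP in the gas phase was 4.1 kcal/mol too low.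

The bonds to read now are C2-C8 and C3-C1 once more. 77% into the stretch of the path in which the bonds change, the electronic energy at B3LYP-D3(BJ)/def2-SVP in the gas phase stands at 26.6 kcal/mol above the minimum at the reactant end of the path; C2-C8 is 2.42 Å long (bond order 0.12), C3-C1 is 2.33 Å long (0.15).

At 77% of that stretch the path is not yet at its end: the energy there lies 19.7 kcal/mol above the minimum at the product end of the path. The calculation gives a reaction energy of 6.9 kcal/mol in electronic energy between the minima at the two ends of the path at B3LYP-D3(BJ)/def2-SVP in the gas phase. In electronic energy at this level, the forecaster's guess of a large driving force does not hold: the step is uphill.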